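In `COC(=O)[C:4]1=[C:2](c2ccc(Cl)cc2)[CH2:6][N:9]=[N:5][CH2:1]1` the ester group sits on C4 and a chlorophenyl group sits on C2, and a ring double bond joins these two carbons. C1 is a methylene group next to C4, and C6 is a methylene group next to C2. Each methylene is bonded to one nitrogen of the azo unit, C1 to N5 and C6 to N9.

The reaction as drawn is `COC(=O)[C:4]1=[C:2](c2ccc(Cl)cc2)[CH2:6][N:9]=[N:5][CH2:1]1>>COC(=O)[C:4]([C:2](c1ccc(Cl)cc1)=[CH2:6])=[CH2:1].[N:9]#[N:5]`. The step drawn here, read from left to right, is a retro-Diels-Alder loss of dinitrogen from a 3,6-dihydropyridazine to a diene. Read off the two sides, C6-N9 and C1-N5 break. C6-C2 and C4-C1 rise to double bonds, while C2-C4 drops to a single bond. The N5-N9 double bond becomes the triple bond of dinitrogen.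

From the structures one would expect a single transition state with no intermediate, and the forecaster concluded that the path would run in one stage. The forecaster reasoned that the loss of dinitrogen would be strongly downhill. Such a step should have an early transition state. The forecaster argued that conjugation of the new diene with the ester and the chloroaryl group would lower the barrier. As a carbon-nitrogen bond lengthened, radical character would be expected to build at that methylene, but the forecaster mistakenly took it to pass on to the neighbouring substituent, which sits on the middle carbon of the allyl unit; it spreads instead to the far carbon and the group there. On that mistaken premise, the forecaster judged that the aryl ring would spread this character over a larger pi system than the ester. It expected C6-N9 to stretch first, with C1-N5 following within one event.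

What follows is electronic energy at B3LYP-D3(BJ)/def2-SVP in the gas phase wherever nothing else is named, with each barrier counted from the minimum at the reactant end of the path. Charges are IAO charges and bond orders are Wiberg bond orders in the IAO basis.

How many stages does the path have? The blind forecast that the path would run in one stage holds: the path has a single stage.

Where does the transition state lie? The transition state comes at 30% of the stretch of the path in which the bonds change. The bonds to look at there are C6-N9 and C1-N5. 30% into the stretch of the path in which the bonds change, the electronic energy at B3LYP-D3(BJ)/def2-SVP in the gas phase stands at 10.1 kcal/mol above the minimum at the reactant end of the path; C6-N9 is 1.96 Å long (bond order 0.51), C1-N5 is 1.73 Å long (0.65). The blind forecast that the transition state would be early holds: judged by how far the bond changes have come, the transition state is early.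

How high is the saddle point? The calculation gives a barrier of 10.1 kcal/mol in electronic energy above the minimum at the reactant end of the path at B3LYP-D3(BJ)/def2-SVP in the gas phase. Beside it stands a barrier of 12.7 kcal/mol in electronic energy above the minimum at the reactant end of the path at ωB97M-V/def2-TZVP//B3LYP-D3(BJ)/def2-SVP in the gas phase. As for the height, the blind forecast of 28.0 kcal/mol for the barrier in electronic energy above the minimum at the reactant end of the path at B3LYP-D3(BJ)/def2-SVP in the gas phase was 17.9 kcal/mol too high.

Do C6-N9 and C1-N5 change together or one after the other? C6-N9 is half changed at 33% of the stretch of the path in which the bonds change, and C1-N5 is half changed at 41% of that stretch. The blind forecast that C6-N9 would change before C1-N5 along the path has the numbers leaning for it: they put C6-N9 ahead, though not by enough on every measure for a firm call.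

Look again at C6-N9 and C1-N5. 97% into the stretch of the path in which the bonds change, the electronic energy at B3LYP-D3(BJ)/def2-SVP in the gas phase stands at 17.8 kcal/mol below the minimum at the reactant end of the path; C6-N9 is 2.55 Å long (bond order 0.05), C1-N5 is 2.48 Å long (0.06). The point at 97% of that stretch is not the path's end: its energy stands 14.0 kcal/mol above the minimum at the product end of the path. The step has a reaction energy of -31.8 kcal/mol in electronic energy between the minima at the two ends of the path at B3LYP-D3(BJ)/def2-SVP in the gas phase. B3LYP-D3(BJ)/def2-SVP puts this step's reaction energy too high: on the same geometries ωB97M-V/def2-TZVP gives -37.5 kcal/mol.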